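Start with what you can read off the drawing, and take the groups at the reacting atoms: `[N-:7]=[N+:5]=[O:2].COC(OC)[CH:1]=[CH2:4]>>COC(OC)[C@@H:1]1[N:7]=[N:5][O:2][CH2:4]1`. The step drawn here, read from left to right, is a 1,3-dipolar cycloaddition of nitrous oxide to an alkene. What is the alkene here? It is `[CH2:4]=[CH:1]C(OC)OC`, with its double bond between C1 and C4. C4 is a bare methylene end, with two hydrogens and no group. C1 carries one hydrogen and a saturated carbon that holds two methoxy groups and one hydrogen. And the partner? Nitrous oxide, `[N-:7]=[N+:5]=[O:2]`, is a chain of three atoms: N7 at one end with the negative formal charge, N5 in the middle with the positive one, O2 at the other end, and no substituent anywhere. Which bonds change? Two bonds form: O2-C4 joins the oxygen end to the methylene end, and N7-C1 joins the nitrogen end to the substituted carbon. C4-C1 drops to a single bond, and O2-N5 drops to a single bond as well. What do you get? A neutral five-membered ring, in which C1 now bears N7 and C4 now bears O2, with C1 drawn as a stereocentre. The geometries come from B3LYP-D3(BJ)/def2-SVP; the barriers, electronic energies in the gas phase, count from the separated molecules. Between B3LYP-D3(BJ)/def2-SVP and B3LYP-D3(BJ)/def2-TZVP this step's barrier moves by +3.1 kcal/mol: from 22.4 kcal/mol to 25.5 kcal/mol. In its class 284 steps are computed alike, median move +3.4 kcal/mol; eight of ten are found in the span from +3.0 kcal/mol to +4.0 kcal/mol: this step lies inside that span. Take the barrier at B3LYP-D3(BJ)/def2-SVP of a next step computed alike and add the median of its class; the barrier at B3LYP-D3(BJ)/def2-TZVP should lie within 0.6 kcal/mol of that: it held in eight of ten or more of these steps. Left as it stands, this step's 22.4 kcal/mol at B3LYP-D3(BJ)/def2-SVP lies 3.1 kcal/mol from its barrier at B3LYP-D3(BJ)/def2-TZVP; the sum with the median is 25.8 kcal/mol, 0.3 kcal/mol the distance left: within the allowance. The 284 steps counted include this step.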